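Draw the two rings side by side, `[CH:1]1=[CH:4][C@@H:9](c2ccncc2)[N:3]=[N:2][CH2:7]1` and `C[C@H:9]1[CH:4]=[CH:1][CH2:7][N:2]=[N:3]1`. Each is a six-membered ring holding a nitrogen-nitrogen double bond, N2 and N3, with a carbon on either side of it: C7 on N2, C9 on N3. C7 is a plain methylene carbon in both rings, and C1 and C4 carry the ring's carbon-carbon double bond. C9 is where the two differ. It bears a 4-pyridyl group in one ring and a methyl group in the other. The group sits directly on an atom that loses a bond. In the step C9-N3 breaks and C7-N2 breaks, dinitrogen leaves, and an open-chain diene stays behind, with the group still on C9.

The forecaster reasoned that C9 would flatten as its bond to N3 stretched. The forecaster thought the emerging diene would then begin to conjugate with the group on C9. A 4-pyridyl ring should spread out the partial radical or charge building there. The forecaster argued that the pyridine nitrogen would leave this effect in place. A methyl group should give a much weaker stabilization of the same centre. The forecaster expected fuller conjugation in the product to pull the barrier down further. The forecaster concluded that the 4-pyridyl member would have the lower barrier and guessed a figure for the gap.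

Energies are given in electronic energy at ωB97M-V/def2-TZVP//B3LYP-D3(BJ)/def2-SVP in the gas phase, unless something else is named, and a barrier is counted from the reactant at its lowest located minimum. On direction, the blind forecast that the 4-pyridyl member would have the lower barrier holds: the barrier in electronic energy above the reactant at its lowest located minimum at ωB97M-V/def2-TZVP//B3LYP-D3(BJ)/def2-SVP in the gas phase for the methyl member, 15.7 kcal/mol, is higher than that for the 4-pyridyl member, 13.0 kcal/mol. The blind forecast of 2.5 kcal/mol for the gap by which the 4-pyridyl member would lie below the other, both barriers taken in electronic energy above the reactant at its lowest located minimum at ωB97M-V/def2-TZVP//B3LYP-D3(BJ)/def2-SVP in the gas phase, came out 0.2 kcal/mol too small, which counts as a hit.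

In the calculation, the barrier in electronic energy above the reactant at its lowest located minimum at ωB97M-V/def2-TZVP//B3LYP-D3(BJ)/def2-SVP in the gas phase of the 4-pyridyl member lies 2.7 kcal/mol below that of the methyl member. Alongside that, the barrier in electronic energy above the reactant at its lowest located minimum at B3LYP-D3(BJ)/def2-SVP in the gas phase for the 4-pyridyl member, 8.4 kcal/mol, is lower than that for the methyl member, 11.9 kcal/mol.

Each transition state is worth reading bond by bond. The bond to ask about next is C9-N3, on the carbon that carries the group. The bond orders are of Wiberg's kind, in the IAO basis, at B3LYP-D3(BJ)/def2-SVP. C9-N3 at the transition state of the methyl member, 1.84 Å, is shorter than that bond at the transition state of the 4-pyridyl member, 1.97 Å, and the share of its change in bond order that C9-N3 has made at the transition state of the methyl member, 40%, is smaller than that at the transition state of the 4-pyridyl member, 46%. Then comes C7-N2, on the methylene carbon that is the same in both rings. C7-N2 at the transition state of the 4-pyridyl member, 1.71 Å, is shorter than that bond at the transition state of the methyl member, 1.87 Å, and the share of its change in bond order that C7-N2 has made at the transition state of the 4-pyridyl member, 29%, is smaller than that at the transition state of the methyl member, 42%.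

Now each ring on its own. In the methyl ring, at the transition state of the methyl member, C7-N2 and C9-N3 are about equally far along, and the transition state of the methyl member is central. In the 4-pyridyl ring, C7-N2 at the transition state of the 4-pyridyl member, 1.71 Å, is shorter than C9-N3, 1.97 Å, and the transition state of the 4-pyridyl member is early.

Both steps end in dinitrogen and a diene. The reaction energy in electronic energy between the separate, relaxed molecules of the two sides at ωB97M-V/def2-TZVP//B3LYP-D3(BJ)/def2-SVP in the gas phase for the methyl member, -37.3 kcal/mol, is higher than that for the 4-pyridyl member, -38.8 kcal/mol.

Does the C7-N2 distance go along with the barrier here?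

In this pair the lower barrier in electronic energy above the reactant at its lowest located minimum at ωB97M-V/def2-TZVP//B3LYP-D3(BJ)/def2-SVP in the gas phase goes with the shorter C7-N2 distance at the transition state.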